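Here is the reaction as drawn, and you begin by reading off the groups on its reacting atoms: `CO[B:9](OC)[CH2:1]/[CH:2]=[CH:5]/c1ccc(Br)cc1>>CO[B:9](OC)[C@H:5](c1ccc(Br)cc1)[CH:2]=[CH2:1]`.

The step drawn here, read from left to right, is a 1,3-borotropic shift of an allylboron compound.

What sits on boron? B9 carries two methoxy groups, each attached through its oxygen, and its third bond goes to C1. That gives boron three substituents and no formal charge. And what is C1? It is a methylene carbon, bearing two hydrogens, and its remaining bond goes to C2. C2 bears one hydrogen and is joined by a double bond to C5. What does C5 carry? It has one hydrogen and an aryl group. That aryl group is a benzene ring of six carbons, with a bromine para to its point of attachment.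

So you have a chain of three carbons, C1, C2 and C5, with boron on one end and the aryl group on the other. Which bonds change? B9-C5 forms and B9-C1 breaks. C1-C2 rises to a double bond, and C2-C5 drops to a single bond. The two methoxy groups and the bromine stay where they are drawn, and none of their bonds is on that list. The molecule takes up nothing and gives off nothing: both sides of the arrow hold the same atoms.

What is new in the product? C5 now bears B9, alongside its hydrogen, the aryl group and C2, and it is drawn as a stereocentre. C1 is now a terminal methylene end, double-bonded to C2.

Gas phase, electronic energies, barriers from the reactant at its lowest located minimum; the geometries come from B3LYP-D3(BJ)/def2-SVP.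

From B3LYP/def2-SVP to B3LYP-D3(BJ)/def2-SVP this step's barrier goes from 46.6 kcal/mol to 43.6 kcal/mol: by -3.0 kcal/mol.

The 47 steps of its class computed alike show -2.5 kcal/mol in the median for that change, eight of ten between -3.0 kcal/mol and -1.5 kcal/mol: this step lies at the lower edge of that span.

Add the class's median to a barrier at B3LYP/def2-SVP: in eight of ten or more of these steps the sum lay within 1.0 kcal/mol of the barrier at B3LYP-D3(BJ)/def2-SVP; on a next step of the class allow for as much.

This step's own sum, 44.1 kcal/mol, misses its barrier at B3LYP-D3(BJ)/def2-SVP by 0.5 kcal/mol: within the allowance.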